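`CCC[C:7]#[N+:2][S-:4].COC(=O)O[CH:5]=[CH2:8]>>CCC[C:7]1=[N:2][S:4][C@@H:5](OC(=O)OC)[CH2:8]1`

`CCC[C:7]#[N+:2][S-:4].C1CC1[CH:5]=[CH2:8]>>CCC[C:7]1=[N:2][S:4][C@@H:5](C2CC2)[CH2:8]1`

Taken from left to right as drawn, the one reaction is a 1,3-dipolar cycloaddition of a nitrile sulfide to an alkene and so is the other.

Same in the methoxycarbonyloxy member and the cyclopropyl member: the left-hand side holds a nitrile sulfide with a propyl chain on C7, a positive charge drawn on N2 and a negative one on S4, beside an alkene with C8 as its terminal carbon and C5 as its substituted carbon. The right-hand side is a single molecule in each case. Its five-membered ring holds one sulfur, one nitrogen and three carbons. Two bonds form: C7-C8 and S4-C5. The C8-C5 double bond drops to a single bond. C7-N2 is drawn triple on the left and double on the right. The charges drawn on N2 and S4 are gone on the right.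

The changed group stands directly on C5, an atom whose bonds change. In the methoxycarbonyloxy member, an oxygen atom of the group is joined to C5. In the cyclopropyl member, a ring carbon of the group is joined to C5. On the left-hand side, C5 is the alkene carbon carrying the group. On the right-hand side, it is the ring carbon bonded to S4 and C8, with the group outside the ring.

Two reaction energies within 1.0 kcal/mol of each other are too close to call; otherwise the more negative one is named as the lower; at neither level is a structure relaxed again: reactants and products stand as optimised at B3LYP-D3(BJ)/def2-SVP; both reaction energies are defined alike: the difference between the separate, relaxed molecules of the two sides, with the left-hand side subtracted; gas phase and electronic energy are common to the four reaction energies.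

The methoxycarbonyloxy member has a reaction energy of -45.6 kcal/mol at B3LYP-D3(BJ)/def2-SVP, the cyclopropyl member one of -43.8 kcal/mol; the two differ by 1.8 kcal/mol, with the methoxycarbonyloxy member the lower.

Taken at B3LYP-D3(BJ)/def2-TZVP, the reaction energy is -42.2 kcal/mol in the methoxycarbonyloxy member's case and -40.2 kcal/mol in the cyclopropyl member's; the two differ by 2.0 kcal/mol, with the methoxycarbonyloxy member the lower.

Subtracting the methoxycarbonyloxy member's reaction energy from the cyclopropyl member's gives the energy of a formal exchange: the cyclopropyl member's reaction forwards, the methoxycarbonyloxy member's backwards.

Putting B3LYP-D3(BJ)/def2-TZVP in place of B3LYP-D3(BJ)/def2-SVP shifts the methoxycarbonyloxy member's reaction energy by +3.4 kcal/mol and the cyclopropyl member's by +3.6 kcal/mol; that takes the difference from +1.8 kcal/mol to +2.0 kcal/mol: a change of 0.2 kcal/mol.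

For 1,131 pairs from 621 reactions of the class, the median shift of a reaction energy is 3.6 kcal/mol in size, the median change of a difference 0.5 kcal/mol; eight in ten differences change by 1.1 kcal/mol or less; of 879 pairs with a lower member at B3LYP-D3(BJ)/def2-SVP, that member is still the lower at B3LYP-D3(BJ)/def2-TZVP in 820, the other one in none, and the call is too close in 59; this pair was itself counted.

In the case of one more pair from this class, the difference at B3LYP-D3(BJ)/def2-TZVP can be put equal to the one at B3LYP-D3(BJ)/def2-SVP, a rule that is off by 1.1 kcal/mol or less eight times out of ten; the lower member stays the lower in 820 of 879 pairs that can be ranked; the 0.5 kcal/mol of a difference compares with 3.6 kcal/mol for a reaction energy on its own: at least double; what is measured is the change of level, not the error of either level.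

Carried over unchanged, this pair's difference would be off by 0.2 kcal/mol, within the 1.1 kcal/mol allowed; and the methoxycarbonyloxy member keeps the lower reaction energy from B3LYP-D3(BJ)/def2-SVP to B3LYP-D3(BJ)/def2-TZVP.

How often such an estimate holds was counted on some computed cases of the class; for further cases it may hold less often.

On the same geometries the more reliable ωB97M-V/def2-TZVP gives reaction energies of -52.7 kcal/mol for the methoxycarbonyloxy member and -50.3 kcal/mol for the cyclopropyl member.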